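Take the step as drawn, `Brc1ccc([C:7]2=[CH:11][C@H:9]3[CH:3]=[CH:1][C@@H:10]2[CH2:4][CH2:6]3)cc1>>Brc1ccc(-[c:7]2[cH:11][cH:9][cH:3][cH:1][cH:10]2)cc1.[CH2:4]=[CH2:6]`, and look at what sits on the reacting atoms. C9 and C10 are the two bridgeheads, and each carries one end of the saturated bridge of C4 and C6. The bromophenyl group stands on C7, and C7 is bonded to C10. Which bonds must go? C9-C6 and C10-C4 break, C4 and C6 leave as `C=C`, and the ring through C7, C11, C9, C3, C1 and C10 ends as an arene in `Brc1ccc(-c2ccccc2)cc1`.

As drawn, from left to right, this step is a retro-Diels-Alder loss of an alkene from a bicyclooctadiene to an arene.

What would you expect from these structures alone? The forecaster reasoned that the new benzene ring and the biaryl conjugation would pull the step forward. It thought that giving up two carbon-carbon single bonds for two new pi bonds would nearly cancel that gain. The bromophenyl group was expected to shift this balance only slightly. The forecaster expected an electronic reaction energy close to thermoneutral and marginally favourable. For the climb, the forecaster reasoned that both sigma bonds would have to stretch before the new ring could pay back, in a rigid frame. It expected the saddle point to lie well above both sides, with the aryl group on C7 easing the climb slightly.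

How high is it, then? First the convention: unless something else is named, an energy here is an electronic energy at ωB97M-V/def2-TZVP on geometries from B3LYP-D3(BJ)/def2-SVP in the gas phase, and a barrier is counted from the reactant at its lowest located minimum. The calculation gives a barrier of 35.5 kcal/mol in electronic energy above the reactant at its lowest located minimum at ωB97M-V/def2-TZVP//B3LYP-D3(BJ)/def2-SVP in the gas phase. The blind forecast of 37.0 kcal/mol for the barrier in electronic energy above the reactant at its lowest located minimum at ωB97M-V/def2-TZVP//B3LYP-D3(BJ)/def2-SVP in the gas phase lies 1.5 kcal/mol over the calculated value and counts as a hit.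

From where do you count? A second starting point is available, and with it the step shows a barrier of 35.4 kcal/mol in electronic energy above the minimum at the reactant end of the path at ωB97M-V/def2-TZVP//B3LYP-D3(BJ)/def2-SVP in the gas phase.

And the level of theory? Keep the geometries and swap the method: the barrier in electronic energy above the reactant at its lowest located minimum in the gas phase, always with the saddle point and the minima on both sides as optimised at B3LYP-D3(BJ)/def2-SVP, comes to 29.4 kcal/mol at B3LYP-D3(BJ)/def2-SVP, 29.3 kcal/mol at B3LYP-D3(BJ)/6-31G(d), 32.7 kcal/mol at M06-2X/def2-TZVP and 35.5 kcal/mol at ωB97M-V/def2-TZVP. Now take the shifts one at a time. On the first of them, going from B3LYP-D3(BJ)/def2-SVP to B3LYP-D3(BJ)/6-31G(d)//B3LYP-D3(BJ)/def2-SVP, in electronic energy in the gas phase, moves the barrier, counted from the reactant at its lowest located minimum, by 0.2 kcal/mol, which counts as about the same. On the second, going from B3LYP-D3(BJ)/def2-SVP to M06-2X/def2-TZVP//B3LYP-D3(BJ)/def2-SVP, in electronic energy in the gas phase, raises the barrier, counted from the reactant at its lowest located minimum, by 3.3 kcal/mol.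

Where does the step lead? The path shows a reaction energy in electronic energy between the minima at the two ends of the path at ωB97M-V/def2-TZVP//B3LYP-D3(BJ)/def2-SVP in the gas phase that comes to -1.1 kcal/mol. Its ends also show a reaction energy in electronic energy between the minima at the two ends of the path at B3LYP-D3(BJ)/def2-SVP in the gas phase that comes to -5.2 kcal/mol. The separate molecules show a reaction energy in electronic energy between the separate, relaxed molecules of the two sides at ωB97M-V/def2-TZVP//B3LYP-D3(BJ)/def2-SVP in the gas phase that comes to 1.5 kcal/mol. The blind forecast of -1.0 kcal/mol for the reaction energy in electronic energy between the separate, relaxed molecules of the two sides at ωB97M-V/def2-TZVP//B3LYP-D3(BJ)/def2-SVP in the gas phase lies 2.5 kcal/mol under the calculated value.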